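`FC(F)(F)[C:3]([C:4]1=[C:7]([CH3:1])CCCC1)=[O:6]>>FC(F)(F)/[C:3](=[C:4]1\CCCC[C:7]1=[CH2:1])[OH:6]`

`C1CC[C:4]([CH:3]=[O:6])=[C:7]([CH3:1])C1>>C1CC/[C:4](=[CH:3]/[OH:6])[C:7](=[CH2:1])C1`

Read from left to right, both reactions drawn here are of one class: each is a [1,5] sigmatropic shift of hydrogen from a methyl group, cis to the carbonyl group, to the oxygen of an enone or enal, giving a dienol.

The single change between the two structures stands on C3: the trifluoromethyl member carries a trifluoromethyl group there, the hydrogen member a hydrogen atom. Each reactant is built on a six-membered carbon ring with one double bond in the ring. That double bond joins C4 and C7. C7 bears a methyl group with its carbon C1, and C4 bears C3, the carbonyl carbon, double-bonded to O6. The trifluoromethyl member starts from the enone, the hydrogen member from the enal. In both reactions, H1 passes from the methyl group to the oxygen: H1-C1 breaks and H1-O6 forms. In the same step, C1-C7 rises to a double bond, C4-C3 rises to a double bond, C7-C4 drops to a single bond and C3-O6 drops to a single bond. The varied group sits directly on C3, an atom of C4-C3 and C3-O6 and the neighbour of O6, and its own bond to C3 stays intact. The products are dienols, with C1 as a methylene end on C7 and with C3, bearing a hydroxyl group at O6, doubly bonded to C4 outside the ring.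

Both members' barriers are counted from the reactant at its lowest located minimum; both kinds of energy rest on the geometries computed at B3LYP-D3(BJ)/def2-SVP, and the harmonic frequencies are computed there too; two barriers that lie 1.0 kcal/mol or less apart count as too close to call; the barriers are given at B3LYP-D3(BJ)/def2-SVP, in the gas phase, all of them; the free energies are for 298.15 K, each molecule taken as an ideal gas at 1 atm.

The barriers in electronic energy are 28.3 kcal/mol for the trifluoromethyl member and 30.2 kcal/mol for the hydrogen member: the two lie 1.9 kcal/mol apart, and the trifluoromethyl member has the lower barrier.

In free energy, the trifluoromethyl member has a barrier of 26.6 kcal/mol and the hydrogen member one of 28.3 kcal/mol; the trifluoromethyl member's is the lower by 1.7 kcal/mol.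

The change from electronic energy to free energy moves the trifluoromethyl member's barrier by -1.7 kcal/mol and the hydrogen member's by -1.9 kcal/mol; the gap between the two, counted as the hydrogen member's barrier less the trifluoromethyl member's, changes from +1.9 kcal/mol to +1.7 kcal/mol, by 0.2 kcal/mol.

For the 199 pairs counted in this class, which 138 reactions make up, a barrier's move has a median size of 1.6 kcal/mol, a gap's move one of 0.2 kcal/mol, and eight of ten gaps move by no more than 0.4 kcal/mol; taken over the 77 pairs whose gap is called in electronic energy: the same order in free energy in 66, the other order in none, too close to call in 11; the class's count takes in this pair too.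

If a further pair of this class is in question, the gap in electronic energy carries over to free energy as it is, within 0.4 kcal/mol in eight cases of ten; a single barrier is another matter: its median move, 1.6 kcal/mol, is at least twice the gap's, 0.2 kcal/mol; how true the harmonic treatment is lies outside these numbers.

This pair's own move of the gap, 0.2 kcal/mol, lies within the 0.4 kcal/mol that covers eight cases of ten; and the order stands: the lower barrier is the trifluoromethyl member's in electronic energy and in free energy.

How often such an estimate holds was counted on some computed cases of the class; for further cases it may hold less often.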